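`CC(=O)c1ccc([N:2]2[CH2:7][C:1]2(C#N)C#N)cc1`

The bonds to track are C1-C7 and N2-C7, read off `CC(=O)c1ccc([N:2]2[CH2:7][C:1]2(C#N)C#N)cc1>>CC(=O)c1ccc([N+:2](=[CH2:7])[C-:1](C#N)C#N)cc1`. C1-C7 breaks. N2-C7 rises to a double bond. Nothing new forms between separate partners: one molecule goes in, one comes out, and every atom of the reactant is still there in the product.

Left side: a three-membered ring of N2, C7 and C1, an aziridine. N2 carries a benzene ring, and that ring has an acetyl group para to the nitrogen. C7 is the ring methylene, with its two hydrogens. C1 is the ring carbon with no hydrogen: its four neighbours are N2, C7 and the carbons of two cyano groups. The bond that opens is the one between the two ring carbons, and the third ring bond, joining the nitrogen to the dicyano carbon, stays single as drawn.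

Right side: the three-membered ring is gone, and C1 and C7 end up joined only through N2. N2 bears a formal plus charge and C7 is now a methylene end double-bonded to it. C1 bears a formal minus charge and keeps both cyano groups. The formal charges cancel, and the product is an azomethine ylide. Ring count: the reactant has two rings, the three-membered one and the six-membered benzene ring, and the product keeps the benzene ring alone.

In curly-arrow bookkeeping, the pair from the broken bond ends as the lone pair on C1, and the lone pair on N2 becomes the second bond to C7. The acetyl group, the benzene ring and the cyano groups are spectators as drawn.

How high is the saddle point on the way to the open form?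

Energies are electronic, at B3LYP-D3(BJ)/def2-SVP; the barrier is counted from the minimum at the reactant end of the path; each number in a solvent rests on single points at the gas-phase geometries and is set against the gas phase; 0.5 kcal/mol or less counts as about the same.

For this ring opening the calculation finds a barrier of 24.7 kcal/mol in the gas phase.

For acetonitrile, the conductor-like model lowers the barrier by 2.0 kcal/mol; SMD lowers it by 1.9 kcal/mol.

For toluene, the conductor-like model lowers the barrier by 0.9 kcal/mol; SMD lowers it by 1.2 kcal/mol.

Acetonitrile leaves the barrier 1.1 kcal/mol below where toluene leaves it, both in the conductor-like model.

By charge is meant the IAO charge.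

The labelled atoms are N2, C1 and C7 as drawn, the ring nitrogen, the dicyano carbon and the methylene carbon, and at them C1-C7 breaks and N2-C7 rises to a double bond.

The labelled atoms bear 0.14 e less charge, whatever its sign, at the transition state than at the reactant end of the path.

Of every 100 steps computed alike whose labelled atoms bear over 0.10 e less charge, signs aside, at the transition state, acetonitrile in the conductor-like model lowers the barrier in 31, leaves it about the same in 35 and raises it in 34: this step is one of the 31 with the lower barrier; in SMD acetonitrile lowers this step's barrier. This step's gas-phase barrier is better taken from ωB97M-V/def2-TZVP, which on the same geometries gives 32.9 kcal/mol.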